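The bonds to settle in `COc1cccc([C:1](=[O:9])/[CH:4]=[C:6](/C)[O:3][SiH3:7])c1>>COc1cccc(/[C:1]([O:9][SiH3:7])=[CH:4]/[C:6](C)=[O:3])c1` are O9-Si7, which forms, and O3-Si7, which breaks. As drawn, from left to right, this step is a 1,5-shift of a silyl group between the two oxygens of a silyl enol ether of a 1,3-dicarbonyl compound.

What else has to change in the drawing? The silyl group starts on O3 and ends on O9. O3 is bonded to C6, which also carries the methyl group. O9 is bonded to C1, which also carries the ring with the methoxy group. C4 links C1 and C6. Between the two oxygens the drawn bonds shift as well: C1-C4 rises to a double bond, C6-O3 rises to a double bond, O9-C1 drops to a single bond and C4-C6 drops to a single bond. On each side of the arrow, one oxygen carries the silyl group on a carbon-carbon double bond and the other oxygen is a carbonyl oxygen.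

How high is the saddle point between these two structures, and which number is meant when somebody quotes its barrier? One saddle point can be given several heights, all of them correct, and each kind of energy has its own.

Unless something else is named, an energy here is an electronic energy at ωB97M-V/def2-TZVP on geometries from B3LYP-D3(BJ)/def2-SVP in the gas phase, and a barrier is counted from the reactant at its lowest located minimum. On that footing the step has a barrier in electronic energy above the reactant at its lowest located minimum at ωB97M-V/def2-TZVP//B3LYP-D3(BJ)/def2-SVP in the gas phase that comes to 4.5 kcal/mol.

What happens to this height once the molecule has its vibrations? The step then shows a barrier in electronic energy with zero-point energy above the reactant at its lowest located minimum at ωB97M-V/def2-TZVP//B3LYP-D3(BJ)/def2-SVP in the gas phase that comes to 4.2 kcal/mol. Going from electronic energy to electronic energy with zero-point energy at B3LYP-D3(BJ)/def2-SVP in the gas phase moves the barrier, counted from the reactant at its lowest located minimum, by 0.3 kcal/mol, which counts as about the same.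

Enthalpy is the next kind to ask about, with its thermal terms in place. Here the calculation arrives at a barrier in enthalpy above the reactant at its lowest located minimum at ωB97M-V/def2-TZVP//B3LYP-D3(BJ)/def2-SVP in the gas phase that comes to 3.7 kcal/mol.

And the free energy? For this kind the step has a barrier in free energy (harmonic, 1 atm) above the reactant at its lowest located minimum at ωB97M-V/def2-TZVP//B3LYP-D3(BJ)/def2-SVP in the gas phase that comes to 5.2 kcal/mol. Going from electronic energy to free energy (harmonic, 1 atm) at B3LYP-D3(BJ)/def2-SVP in the gas phase moves the barrier, counted from the reactant at its lowest located minimum, by 0.7 kcal/mol, which counts as about the same.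

Does the handling of the low modes change that figure? Their treatment brings a barrier in free energy (low modes after Grimme, 1 atm) above the reactant at its lowest located minimum at ωB97M-V/def2-TZVP//B3LYP-D3(BJ)/def2-SVP in the gas phase that comes to 4.8 kcal/mol.

One choice remains for the free energy, and that is the standard state. The standard state of a free energy for dissolved species is the fixed reference concentration at which each species is taken to be present. Passing to that reference, the step has a barrier in free energy (harmonic, 1 M) above the reactant at its lowest located minimum at ωB97M-V/def2-TZVP//B3LYP-D3(BJ)/def2-SVP in the gas phase that comes to 5.2 kcal/mol. The low-mode treatment on the same reference gives a barrier in free energy (low modes after Grimme, 1 M) above the reactant at its lowest located minimum at ωB97M-V/def2-TZVP//B3LYP-D3(BJ)/def2-SVP in the gas phase that comes to 4.8 kcal/mol.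

Where does the step lead, once the silyl group has arrived on O9? The path ends with a 0.5 kcal/mol reaction energy in electronic energy between the minima at the two ends of the path at ωB97M-V/def2-TZVP//B3LYP-D3(BJ)/def2-SVP in the gas phase. The step shows a 0.6 kcal/mol reaction energy in electronic energy between the minima at the two ends of the path at B3LYP-D3(BJ)/def2-SVP in the gas phase.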